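`O=[S@:9]1[CH2:3][C:2](c2c(F)c(F)c(F)c(F)c2F)=[CH:6][CH2:8][O:5]1`

The ring to look at has six atoms, S9, C3, C2, C6, C8 and O5, with the pentafluorophenyl group on C2 and a second oxygen on S9. What has to be known first is what the step does to that ring, and the drawing settles it: `O=[S@:9]1[CH2:3][C:2](c2c(F)c(F)c(F)c(F)c2F)=[CH:6][CH2:8][O:5]1>>O=[S:9]=[O:5].Fc1c(F)c(F)c([C:2](=[CH2:3])[CH:6]=[CH2:8])c(F)c1F`. The step drawn here, read from left to right, is a retro-hetero-Diels-Alder loss of sulfur dioxide from a sultine to a diene.

Read it bond by bond. Two bonds break, C3-S9 and C8-O5, and the ring is gone. C3-C2 rises to a double bond, and so does C6-C8. C2-C6 drops to a single bond. O5-S9 rises to a double bond, which leaves S9 with its two oxygens as sulfur dioxide. The four carbons C3, C2, C6 and C8 remain one chain, the diene, still carrying the pentafluorophenyl group. In the computed transition state the reacting atoms form a ring of six atoms, and its shape is endo.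

The drawing leaves the energies open. How high is the saddle point, and counted from what? Does that height stay put when the method changes on the same geometries? Does a surrounding continuum shift it? And where does the step end?

A barrier means something once its terms are fixed, so those come first. What follows is electronic energy at ωB97M-V/def2-TZVP on geometries from B3LYP-D3(BJ)/def2-SVP in the gas phase wherever nothing else is named, with each barrier counted from the reactant at its lowest located minimum. On those terms the step faces a barrier in electronic energy above the reactant at its lowest located minimum at ωB97M-V/def2-TZVP//B3LYP-D3(BJ)/def2-SVP in the gas phase that comes to 25.7 kcal/mol.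

Is that the one height of this saddle point? A sceptic holds the atoms still and swaps the method. Keeping the structures of the saddle point and of the minima on both sides as B3LYP-D3(BJ)/def2-SVP gave them, the barrier in electronic energy above the reactant at its lowest located minimum in the gas phase is 21.1 kcal/mol at B3LYP-D3(BJ)/def2-SVP, 16.8 kcal/mol at B3LYP-D3(BJ)/def2-TZVP, 26.9 kcal/mol at PBE0-D3(BJ)/def2-SVP and 25.7 kcal/mol at ωB97M-V/def2-TZVP. How far does one change at a time carry the number from the level that supplied the geometries? Take the basis set first: in electronic energy in the gas phase, the change from B3LYP-D3(BJ)/def2-SVP to B3LYP-D3(BJ)/def2-TZVP//B3LYP-D3(BJ)/def2-SVP lowers the barrier, counted from the reactant at its lowest located minimum, by 4.3 kcal/mol. Take the functional next: in electronic energy in the gas phase, the change from B3LYP-D3(BJ)/def2-SVP to PBE0-D3(BJ)/def2-SVP//B3LYP-D3(BJ)/def2-SVP raises the barrier, counted from the reactant at its lowest located minimum, by 5.8 kcal/mol.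

Now the surroundings: does a continuum around the molecule move the saddle point? Going from the gas phase to a conductor-like polarizable continuum model of acetonitrile at B3LYP-D3(BJ)/def2-SVP, in electronic energy, moves the barrier, counted from the reactant at its lowest located minimum, by 0.0 kcal/mol, which counts as about the same. The next check is this: going from the gas phase to the SMD (solvation model based on density) continuum model of acetonitrile at B3LYP-D3(BJ)/def2-SVP, in electronic energy, moves the barrier, counted from the reactant at its lowest located minimum, by 0.3 kcal/mol, which counts as about the same. A further one reads the same way in form: going from the gas phase to a conductor-like polarizable continuum model of toluene at B3LYP-D3(BJ)/def2-SVP, in electronic energy, moves the barrier, counted from the reactant at its lowest located minimum, by 0.1 kcal/mol, which counts as about the same. The final check closes the series: going from the gas phase to the SMD (solvation model based on density) continuum model of toluene at B3LYP-D3(BJ)/def2-SVP, in electronic energy, moves the barrier, counted from the reactant at its lowest located minimum, by 0.4 kcal/mol, which counts as about the same.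

One question remains: where does the step lead? The path ends on a reaction energy in electronic energy between the minima at the two ends of the path at B3LYP-D3(BJ)/def2-SVP in the gas phase that comes to 9.2 kcal/mol. The step closes on a reaction energy in electronic energy between the minima at the two ends of the path at ωB97M-V/def2-TZVP//B3LYP-D3(BJ)/def2-SVP in the gas phase that comes to 6.2 kcal/mol.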